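Let us begin with what sits on and next to the reacting atoms, and you can read all of it from the drawing: `C[C:3]1=[CH:7][CH2:9][CH2:5][CH:11]=[C:13]1F.CN1C(=O)[CH:4]=[CH:6]C1=O>>C[c:3]1[cH:7][cH:9][cH:5][cH:11][c:13]1F.CN1C(=O)[CH2:4][CH2:6]C1=O`. The step drawn here, read from left to right, is a transfer of two hydrogens from a dihydroarene to an alkene, drawn as one step.

Which atoms give up the hydrogens? They are C9 and C5, two neighbouring ring carbons that each bear two hydrogens; the ones that move are called H9 on C9 and H5 on C5. Next to them you find C7 and C11, each bearing one hydrogen and each at the end of a double bond. C7 is double-bonded to C3, which carries the methyl group. C11 is double-bonded to C13, which carries the fluorine, and C3 and C13 are joined to each other.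

What takes the hydrogens up? The other molecule is a five-membered ring in which a nitrogen with a methyl group stands between two carbonyl groups. C4 and C6 are double-bonded to each other, and each bears one hydrogen and is attached to a carbonyl carbon.

Now follow the bonds. C9-H9 breaks and H9-C4 forms; C5-H5 breaks and H5-C6 forms. C4-C6 drops to a single bond. In the other ring, C9-C5, C9-C7 and C5-C11 gain double-bond character, and C3-C7 and C11-C13, drawn double in the reactant, become bonds of a benzene ring. What is new at the end? That benzene ring, with one hydrogen each on C9 and C5, and C4 and C6 as methylene carbons, each bearing two hydrogens.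

Barriers from the separated molecules, in electronic energy, in the gas phase, on geometries optimised at B3LYP-D3(BJ)/def2-SVP. Between B3LYP-D3(BJ)/def2-SVP and ωB97M-V/def2-TZVP this step's barrier moves by +12.1 kcal/mol: from 14.3 kcal/mol to 26.4 kcal/mol. The median move among 50 steps of its class computed alike is +11.4 kcal/mol; the middle eight tenths reach from +10.8 kcal/mol to +12.1 kcal/mol: this step lies at the upper edge of that span. The class's median added to the barrier at B3LYP-D3(BJ)/def2-SVP estimates the barrier at ωB97M-V/def2-TZVP for a next step computed alike, 0.7 kcal/mol being the allowance: in eight of ten cases or more a counted step stayed within the allowance. Taken as it is, this step's barrier at B3LYP-D3(BJ)/def2-SVP misses the one at ωB97M-V/def2-TZVP by 12.1 kcal/mol; counting the median in, the sum is 25.7 kcal/mol, the distance 0.7 kcal/mol: within the allowance. This step is one of the 50 steps counted.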